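`C[C@H:7](c1ccc([N+](=O)[O-])cc1)[c:3]1[n:5][o:1][c:8](=O)[o:6]1>>C[C@H:7](c1ccc([N+](=O)[O-])cc1)[N:5]=[C:3]=[O:6].O=[C:8]=[O:1]`

`COc1ccc([C@@H:7](C)[c:3]2[n:5][o:1][c:8](=O)[o:6]2)cc1>>COc1ccc([C@@H:7](C)[N:5]=[C:3]=[O:6])cc1.O=[C:8]=[O:1]`

Taken from left to right as drawn, the one reaction is a loss of carbon dioxide from a dioxazolone to an isocyanate (the Lossen type) and so is the other.

Same in both: one molecule on the left-hand side, a dioxazolone with a five-membered ring, and two molecules on the right-hand side, an isocyanate and carbon dioxide. Ring atoms on the left, in order: C3, N5, O1, C8, O6, and back to C3. C7 hangs off the ring at C3, and C8 carries a carbonyl oxygen outside the ring. On the right, the isocyanate has C3 between N5 and O6, with C7 on N5. The carbon dioxide is C8 with O1 and that carbonyl oxygen.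

Bond bookkeeping, valid for both members. C7-N5 is the new bond on the right. C7-C3, N5-O1 and C8-O6 are gone, so one bond forms and three break. C3-O6 rises to a double bond, and O1-C8 rises to a double bond.

The one changed group is the aryl group on C7. The first reaction drawn is the 4-nitrophenyl member, with a 4-nitrophenyl group there, and the second is the 4-methoxyphenyl member, with a 4-methoxyphenyl group. On each side of each reaction this group sits directly on C7, an atom whose bonds change. The nitro and methoxy substituents stand further off, on the para carbon of that benzene ring.

A difference of 1.0 kcal/mol or less is too close to call; above that, the lower reaction energy is the more negative or less positive one; either member's reaction energy is a difference between the separate, relaxed molecules of the two sides: right-hand side less left-hand side; neither the level nor the medium changes: each number is a reaction energy at B3LYP-D3(BJ)/def2-SVP in the gas phase; the four numbers rest on the structures optimised at B3LYP-D3(BJ)/def2-SVP, on which the harmonic frequencies are computed at the same level; the conditions behind a free energy are an ideal gas at 1 atm for each molecule, and 298.15 K; both reactions split one molecule into two; the entropy gained with the new free motion enters only the free energy, with a minus sign.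

Taken in electronic energy, the reaction energy is -40.9 kcal/mol in the 4-nitrophenyl member's case and -39.6 kcal/mol in the 4-methoxyphenyl member's; the two differ by 1.3 kcal/mol, with the 4-nitrophenyl member the lower.

In free energy, -55.1 kcal/mol is computed as the reaction energy of the 4-nitrophenyl member, -54.1 kcal/mol as that of the 4-methoxyphenyl member; the two differ by 1.0 kcal/mol: too close to call.

The difference, the 4-methoxyphenyl member's reaction energy less the 4-nitrophenyl member's, is what a formal exchange would cost or give: the 4-methoxyphenyl member's reaction forwards together with the 4-nitrophenyl member's backwards.

As the kind of energy changes, the 4-nitrophenyl member's reaction energy shifts by -14.2 kcal/mol, the 4-methoxyphenyl member's by -14.5 kcal/mol: the difference goes from +1.3 kcal/mol to +1.0 kcal/mol, a change of 0.3 kcal/mol.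

In this class, where 269 pairs of 190 reactions are counted, by size, reaction energies shift by 14.1 kcal/mol in the median and differences change by 0.3 kcal/mol; eight in ten differences change by no more than 0.6 kcal/mol; for the 104 pairs that can be ranked in electronic energy, the ranking in free energy is the same in 93, reversed in none and too close to call in 11; this pair is part of that count.

If a further pair from the class is to be judged, take the difference as it stands in electronic energy and use that value in free energy: eight pairs out of ten stay within 0.6 kcal/mol; the lower member stays the lower in 93 of 104 pairs that can be ranked; for a single reaction energy the median shift is 14.1 kcal/mol, two times the difference's 0.3 kcal/mol or more; the accuracy of the harmonic treatment is not what these counts test.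

This pair's own difference changes by 0.3 kcal/mol between the two settings, within the rule's 0.6 kcal/mol; the 4-nitrophenyl member lies lower in electronic energy, while in free energy no lower member can be named.

How often such an estimate holds was counted on some computed cases of the class; for further cases it may hold less often.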